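In `CO/[CH:4]=[CH:3]/[CH:6]=[CH2:1].N#Cc1cccc([CH:2]=[O:9])c1>>CO[C@@H:4]1[CH:3]=[CH:6][CH2:1][O:9][C@H:2]1c1cccc(C#N)c1`, a methoxy group sits on C4, one end of the diene, and C1 at the other end is a bare methylene. The aldehyde carbon C2 carries a benzene ring with a cyano group meta to it, and O9 is the carbonyl oxygen on C2. The step drawn here, read from left to right, is a hetero-Diels-Alder reaction of a diene with a heterodienophile. Two bonds form, C4-C2 and C1-O9. In the same step C3-C6 rises to a double bond, while C4-C3 drops to a single bond, C6-C1 drops to a single bond and C2-O9 drops to a single bond.

The saddle point and the minima on both sides were optimised at B3LYP-D3(BJ)/def2-SVP, and at the saddle point the reacting atoms form a ring of six atoms, with the exo shape. Every other level discussed here is a single point on those structures. How high is the barrier at each of these levels? How far apart do the numbers lie for this one saddle point?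

For the energies, here the level is B3LYP-D3(BJ)/def2-SVP in the gas phase, energies are told in electronic energy and a barrier is measured from the separated molecules, save where something else is named. The geometry's own level yields a 22.4 kcal/mol barrier in electronic energy above the separated molecules at B3LYP-D3(BJ)/def2-SVP in the gas phase. The first single point brings a 26.6 kcal/mol barrier in electronic energy above the separated molecules at B3LYP-D3(BJ)/def2-TZVP//B3LYP-D3(BJ)/def2-SVP in the gas phase. Turning to another functional, the calculation yields a 20.4 kcal/mol barrier in electronic energy above the separated molecules at PBE0-D3(BJ)/def2-SVP//B3LYP-D3(BJ)/def2-SVP in the gas phase. The same functional on the other basis set comes to a 23.5 kcal/mol barrier in electronic energy above the separated molecules at PBE0-D3(BJ)/def2-TZVP//B3LYP-D3(BJ)/def2-SVP in the gas phase. A further level brings a 26.6 kcal/mol barrier in electronic energy above the separated molecules at M06-2X/6-311+G(d,p)//B3LYP-D3(BJ)/def2-SVP in the gas phase. The remaining level of the series has a 30.4 kcal/mol barrier in electronic energy above the separated molecules at ωB97X-D/def2-TZVP//B3LYP-D3(BJ)/def2-SVP in the gas phase.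

What of the energy of the whole step, from the two reactants to the product? The geometry's own level yields a -18.2 kcal/mol reaction energy in electronic energy between the separate, relaxed molecules of the two sides at B3LYP-D3(BJ)/def2-SVP in the gas phase. The first single point brings a -11.7 kcal/mol reaction energy in electronic energy between the separate, relaxed molecules of the two sides at B3LYP-D3(BJ)/def2-TZVP//B3LYP-D3(BJ)/def2-SVP in the gas phase. Another functional comes to a -26.3 kcal/mol reaction energy in electronic energy between the separate, relaxed molecules of the two sides at PBE0-D3(BJ)/def2-SVP//B3LYP-D3(BJ)/def2-SVP in the gas phase. On the other basis set, the same functional has a -21.3 kcal/mol reaction energy in electronic energy between the separate, relaxed molecules of the two sides at PBE0-D3(BJ)/def2-TZVP//B3LYP-D3(BJ)/def2-SVP in the gas phase. The next level yields a -21.8 kcal/mol reaction energy in electronic energy between the separate, relaxed molecules of the two sides at M06-2X/6-311+G(d,p)//B3LYP-D3(BJ)/def2-SVP in the gas phase. The series closes with a -18.0 kcal/mol reaction energy in electronic energy between the separate, relaxed molecules of the two sides at ωB97X-D/def2-TZVP//B3LYP-D3(BJ)/def2-SVP in the gas phase.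

Each level can now be set against the geometry's own, in the same order, for the barrier of this saddle point. To begin with, going from B3LYP-D3(BJ)/def2-SVP to B3LYP-D3(BJ)/def2-TZVP//B3LYP-D3(BJ)/def2-SVP, in electronic energy in the gas phase, raises the barrier, counted from the separated molecules, by 4.2 kcal/mol. Next, going from B3LYP-D3(BJ)/def2-SVP to PBE0-D3(BJ)/def2-SVP//B3LYP-D3(BJ)/def2-SVP, in electronic energy in the gas phase, lowers the barrier, counted from the separated molecules, by 2.0 kcal/mol. For the third level of the series, going from B3LYP-D3(BJ)/def2-SVP to PBE0-D3(BJ)/def2-TZVP//B3LYP-D3(BJ)/def2-SVP, in electronic energy in the gas phase, raises the barrier, counted from the separated molecules, by 1.1 kcal/mol. Then, going from B3LYP-D3(BJ)/def2-SVP to M06-2X/6-311+G(d,p)//B3LYP-D3(BJ)/def2-SVP, in electronic energy in the gas phase, raises the barrier, counted from the separated molecules, by 4.2 kcal/mol. Finally, going from B3LYP-D3(BJ)/def2-SVP to ωB97X-D/def2-TZVP//B3LYP-D3(BJ)/def2-SVP, in electronic energy in the gas phase, raises the barrier, counted from the separated molecules, by 8.0 kcal/mol.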